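`Cc1ccc([C:3](/[CH:6]=[C:7](/C)[O:8][CH:1]=O)=[O:2])cc1`

A para-tolyl group sits on C3 and a methyl group on C7 in the reaction as drawn: `Cc1ccc([C:3](/[CH:6]=[C:7](/C)[O:8][CH:1]=O)=[O:2])cc1>>Cc1ccc(/[C:3](=[CH:6]/[C:7](C)=[O:8])[O:2][CH:1]=O)cc1`. As drawn, from left to right, this step is a 1,5-shift of an acyl group between the two oxygens of an enol ester of a 1,3-dicarbonyl compound.

What does the left-hand molecule carry at its reacting atoms? C3 is a ketone carbon: it bears the para-tolyl group, a double bond to O2 and a single bond to C6. C6 carries one hydrogen and stands in a double bond to C7. C7 bears the methyl group and a single bond to O8. O8 links C7 to C1, the carbon of a formyl group, which holds one hydrogen and a double bond to an oxygen that has no label.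

How are the two oxygens related? The chain O2, C3, C6, C7, O8 joins them across three carbons, and C1 is attached to one end of that chain, at O8. The ends differ: the para-tolyl group stands at the O2 end and the methyl group at the O8 end, so the product is a different compound from the reactant.

Which bonds to C1 change? O2-C1 forms and O8-C1 breaks. One bond is new and one is lost, and the formyl group stays whole. The para-tolyl group, the methyl group and the hydrogens on C1 and C6 stay attached where they are drawn.

What happens inside the chain? C3-C6 rises to a double bond, and C7-O8 rises to a double bond. O2-C3 drops to a single bond, and C6-C7 drops to a single bond.

What is new on the right? C3 now bears the formylated oxygen O2 beside its para-tolyl group, and C7, with its methyl group and O8, is now an acetyl group.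

Counted from the reactant at its lowest located minimum; in this class one molecule passes through the saddle point; all at B3LYP-D3(BJ)/def2-SVP, geometries and harmonic frequencies too, as an ideal gas at 298.15 K and 1 atm. A Gibbs free energy of activation adds to the electronic barrier the changes in zero-point energy, thermal enthalpy and, times minus the temperature, entropy. 10.1 kcal/mol in electronic energy, 10.6 kcal/mol in free energy: a correction of +0.5 kcal/mol. One molecule keeps its translation and nearly all its rotation: the entropy term alone comes to +1.4 kcal/mol. 213 reactions of the class are counted: their median correction is +0.7 kcal/mol, and four of five run from -0.2 kcal/mol to +1.6 kcal/mol; here it lies inside that range. A margin of 0.9 kcal/mol around the electronic barrier plus 0.7 kcal/mol took in at least four in five of these reactions: keep it for a further reaction. For this reaction the sum is 10.8 kcal/mol, the computed barrier 10.6 kcal/mol: a gap of 0.2 kcal/mol, inside the margin.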